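`CCOc1cc[c:8]([O:9][C:7](C)=[S:2])cc1`

The bonds to settle are C8-S2 and C8-O9, and the step as drawn is `CCOc1cc[c:8]([O:9][C:7](C)=[S:2])cc1>>CCOc1cc[c:8]([S:2][C:7](C)=[O:9])cc1`. C8-S2 forms and C8-O9 breaks. The step drawn here, read from left to right, is a 1,3 shift of an aryl group from oxygen to sulfur in O-aryl thiono compounds.

The drawing is all there is so far, and it deserves a careful reading. C8 is a ring carbon, and the same ring carries an ethoxy group opposite C8. O9 joins that ring to C7. C7 bears a methyl group and stays bonded to both O9 and S2 on each side of the arrow. O9-C7 rises to a double bond and C7-S2 drops to a single bond. S2 is the atom that has to reach C8, and it begins bonded to C7 alone.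

A drawing of two ends tells nothing about the path between them, so the questions have to be put one at a time. How long are the two bonds at the transition state? How far has each changed? What happens at C7? Where does charge go? How high is the barrier, and where does the step end?

Lengths need reference points, and the ends of the path supply them: a C8-O9 distance of 1.39 Å at the reactant end of the path and a C8-S2 distance of 1.78 Å at the product end of the path. Between those ends, the optimised structure has C8-S2 at 2.32 Å and C8-O9 at 1.89 Å at the transition state.

A distance is still a distance, and a measure of bonding has to come next; bond orders are Wiberg bond orders in the IAO basis and charges are IAO charges, at B3LYP-D3(BJ)/def2-SVP. The structure holds a bond order of 0.52 for C8-S2 at the transition state and a bond order of 0.41 for C8-O9. Counted against the two ends, C8-S2 has made 51% of its change in bond order, and C8-O9 has made 56% of its change in bond order. On average the two forming and breaking bonds stand at 54% of their change in bond order, and the transition state is central. The path runs in one stage.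

What of the two bonds at C7, which the same motion has to alter? The calculation finds a bond order of 1.50 for O9-C7 at the transition state and a bond order of 1.37 for C7-S2.

Charge is worth checking at each of the two atoms that trade places on C8. For the oxygen, the pair of values is -0.28 e on O9 at the reactant end of the path and -0.35 e on O9 at the transition state. For the sulfur, the pair is -0.15 e on S2 at the reactant end of the path and -0.06 e on S2 at the transition state.

The energy questions remain, and they need a stated convention: unless the sentence names something else, read every energy as free energy (harmonic, 1 M) at ωB97M-V/def2-TZVP on geometries from B3LYP-D3(BJ)/def2-SVP in the gas phase and every barrier as measured from the minimum at the reactant end of the path. The climb to the transition state comes out as a barrier of 44.6 kcal/mol at ωB97M-V/def2-TZVP//B3LYP-D3(BJ)/def2-SVP in the gas phase, in free energy (harmonic, 1 M), above the minimum at the reactant end of the path. The step ends with a reaction energy of -14.0 kcal/mol at ωB97M-V/def2-TZVP//B3LYP-D3(BJ)/def2-SVP in the gas phase, in free energy (harmonic, 1 M), between the minima at the two ends of the path.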